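At the reactant end of the path, no bond has started to change, and the two partners are still the separate molecules on the left of this reaction: `CC[C:7](C)=[C:2]=O.COC(=O)OC[CH:9]=[O:4]>>CC[C@@:7]1(C)[C:2](=O)[O:4][C@@H:9]1COC(=O)OC`. One partner is the ketene `CC[C:7](C)=[C:2]=O`, the other the aldehyde `COC(=O)OC[CH:9]=[O:4]`, and the one product is `CC[C@@:7]1(C)[C:2](=O)[O:4][C@@H:9]1COC(=O)OC`. The step drawn here, read from left to right, is a [2+2] cycloaddition of a ketene with a carbonyl compound to a beta-lactone.

Consider the ketene. C7 and C2 are joined by a double bond, and C2 carries a second double bond to the terminal oxygen, which bears no label because none of its bonds is among those that change. C7 bears an ethyl group and a methyl group and carries no hydrogen. C2 bears no substituent beyond that terminal oxygen. In the aldehyde, C9 and O4 are joined by a double bond. C9 bears one hydrogen and a methylene group, and through that methylene group and its oxygen the carbon is linked to a methyl carbonate group. O4 is bonded to C9 alone.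

Two bonds form in this step. The new bond C7-C9 joins the substituted end of the ketene to the aldehyde carbon, a carbon-carbon bond. The new bond C2-O4 joins the central carbon of the ketene to the aldehyde oxygen, a carbon-oxygen bond. No bond breaks outright in the drawing: C7-C2 drops to a single bond, and C9-O4 drops to a single bond. C7, C2, O4 and C9 are thus linked in sequence, so a four-membered ring closes in the product.

The drawn product carries each group on its original atom. C7 is now a ring carbon with four carbon neighbours: the ethyl group, the methyl group, C2 and C9. C2 holds its double bond to the terminal oxygen, now the carbonyl group of the lactone, and is singly bonded to O4. C9 bears its hydrogen and the methylene group, which leads to the methyl carbonate group outside the ring. C7 and C9 are both stereocentres in the product as drawn, each with a specified configuration.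

At B3LYP-D3(BJ)/def2-SVP in the gas phase: electronic energies, counted from the complex of the two partners; a bond's progress is the share made of its change in Wiberg bond order between the path's two ends. This step's barrier is 25.4 kcal/mol and its reaction energy -30.0 kcal/mol. At the saddle point C7-C9 measures 2.22 Å (bond order 0.35) and C2-O4 measures 1.94 Å (bond order 0.33). 34%: so far, on the mean, the two forming bonds have come at the saddle point; over 342 steps of the class, computed alike, the median is 34%, and the middle eight tenths run from 29% to 41%: this step lies inside that span. Up to a reaction energy of -30.7 kcal/mol, their median, these steps make up the more downhill half, with saddle points at a median of 32%; the other half at 36%: 4 points apart, the more downhill half the less far along, but step by step the tie is weak (a correlation of +0.33 between reaction energy and progress; under +0.50): in this class the two halves do not part clearly; this step is of the less downhill half. Three classes, computed alike and ordered by their median reaction energies, each with that median and, behind it, the median of how far the bonds have come at its saddle points: a 1,3-dipolar cycloaddition of an azomethine imine to an alkene, 120 steps: -37.5 kcal/mol, 31%; this step's class, 342 steps: -30.7 kcal/mol, 34%; a loss of carbon monoxide from a furan-2,3-dione to an alpha-oxoketene, 158 steps: +18.8 kcal/mol, 69%. A next step of this step's class has 7 points to allow for around the class's median: eight of ten or more of its steps keep within that.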